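Start with the drawing: `CC[N+:4](=[CH2:9])[O-:7].CC[C:5](C)=[S:8]>>CC[N:4]1[CH2:9][S:8][C@:5](C)(CC)[O:7]1`. On the left stands `[CH2:9]=[N+:4]([O-:7])CC`. N4 has an ethyl group of its own and a formal plus charge, O7 has the formal minus charge, and C9 is a methylene end. Its partner in the ethyl member is `CC[C:5](C)=[S:8]`, with a methyl group and an ethyl group on C5 and S8 double-bonded to C5. In the methoxymethyl member the partner is `COC[C:5](C)=[S:8]`: the methoxymethyl group stands on C5 in place of the ethyl group, and the nitrone stays as drawn.

Two bonds form, C9-S8 and O7-C5, and a ring of five atoms closes. C9-N4 drops to a single bond, and S8-C5 drops to a single bond. C5 gains a bond, so the change sits directly on a reacting atom.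

Open questions for later me: what does the new group do to the barrier, how do the two forming bonds stand at the transition state, and what happens at C5 itself? Also, where does the step end?

Energies need a convention: the level is ωB97M-V/def2-TZVP//B3LYP-D3(BJ)/def2-SVP in the gas phase, the energies are given in electronic energy and a barrier is counted from the separated molecules, unless something else is named. Now the effect of the group: going from the ethyl member to the methoxymethyl member lowers the barrier in electronic energy above the separated molecules at ωB97M-V/def2-TZVP//B3LYP-D3(BJ)/def2-SVP in the gas phase by 1.4 kcal/mol, from -1.8 kcal/mol to -3.2 kcal/mol.

On to the transition states. Ethyl member: endo, with the reacting atoms in a ring of five atoms. Methoxymethyl member: endo, with the reacting atoms in a ring of five atoms. For everything on bonds and charges, charges are IAO charges and bond orders are Wiberg bond orders in the IAO basis, at B3LYP-D3(BJ)/def2-SVP.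

The bond to ask about next is O7-C5, the one that forms on the atom with the varied group, and its partner is C9-S8. For the ethyl group on C5, the calculation has this: at the transition state of the ethyl member, O7-C5 and C9-S8 are about equally far along. Across the pair, the two members are about the same in the mean share of their change in bond order that the two forming bonds have made, the charge on C9, the charge on O7, the charge on S8 and the synchronicity, all at the transition state.

How far along the path do the saddle points sit? The transition state is early in both members.

C5, the atom with the varied group, carries a charge of 0.03 e on C5 at the transition state of the ethyl member and a charge of 0.01 e on C5 at the transition state of the methoxymethyl member.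

Now the end of the step, with the ring closed: the reaction energy in electronic energy between the separate, relaxed molecules of the two sides at ωB97M-V/def2-TZVP//B3LYP-D3(BJ)/def2-SVP in the gas phase for the ethyl member, -32.3 kcal/mol, and that for the methoxymethyl member, -32.1 kcal/mol, are about the same.

One more look at the barrier, from the geometry's own functional: the barrier in electronic energy above the separated molecules at B3LYP-D3(BJ)/def2-SVP in the gas phase for the methoxymethyl member, -7.9 kcal/mol, is lower than that for the ethyl member, -6.1 kcal/mol.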